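`C[C@H]1[C@@H]2[C@@H]3[C@H](C[C:4]1=[O:6])[C@@]2(C)CCCC3(C)C.[IrH+:3]<-1<-2<-3<-4<-5([O:1]CC[NH:7]5C)<-[c-]5([c]1(C)[c]2(C)[c]4([c]53C)C)C`

The organic partner is a ketone: C4 carries O6 inside a six-membered ring that shares atoms with a four-membered ring, and one carbon beside C4 bears a methyl group. It has no drawn bond to the metal, and iridium belongs to the other molecule. Here is the step: `C[C@H]1[C@@H]2[C@@H]3[C@H](C[C:4]1=[O:6])[C@@]2(C)CCCC3(C)C.[IrH+:3]<-1<-2<-3<-4<-5([O:1]CC[NH:7]5C)<-[c-]5([c]1(C)[c]2(C)[c]4([c]53C)C)C>>C[C@H]1[C@@H]2[C@@H]3[C@H](C[C@H:4]1[OH:6])[C@@]2(C)CCCC3(C)C.[Ir+:3]<-1<-2<-3<-45(<-[c]6(C)[c]4(C)[c]3([c]2([c-]61C)C)C)[O:1]CC[N:7]5C`. The source of both energies and geometries is a neural network potential named OrbMol v2. At the start Ir3 holds pentamethylcyclopentadienyl and an amino alkoxide. Within that amino alkoxide, O1 and N7 are joined by a chain of carbons and form a five-membered ring with Ir3. N7 bears a methyl group and H7, and H3 sits on the metal. The whole is neutral, as the charges drawn on the metal and on its ring cancel. The two molecules make up one complex at the start and at the end. As drawn, the step is a transfer of two hydrogens, one from iridium and one from nitrogen, to a carbonyl group. As drawn, C4-H3 and O6-H7 form, and Ir3-H3 and N7-H7 break.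

The drawing leaves some things open. How far has each hydrogen travelled at the transition state? What happens around the metal meanwhile? What does the step cost in energy?

Take the hydrogens leaving the complex first. Before the step Ir3-H3 is 1.60 Å, at the saddle point 1.89 Å, and N7-H7 passes from 1.02 Å before the step to 1.19 Å at the saddle point. At the saddle point the hydride lies nearer to carbon than to the metal but still bridges both, and the proton is on the move. The angle Ir3-H3-C4 is 154° in the transition structure, and the angle N7-H7-O6 measures 169° in the transition structure. The saddle-point length of O6-H7 is left out, as the method fixes it less well.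

Now turn to the partner, which ends as an alcohol at C4. C4-H3 passes from 1.24 Å at the saddle point to 1.10 Å after the step, and O6-H7 is 0.98 Å after the step. O6-C4 is 1.22 Å before the step, 1.33 Å in the transition state and 1.42 Å after the step.

On the iridium side, the chelate keeps both of its atoms on the metal throughout. Ir3-N7 moves from 2.16 Å before the step to 2.09 Å at the saddle point and to 1.96 Å after the step, and at the saddle point Ir3-O1 comes to 2.02 Å; it is 2.06 Å before the step and 1.97 Å after the step.

For the energies, one note on their origin comes first. OrbMol v2 aims to copy ωB97M-V/def2-TZVPD, and a small network trained at that level on similar steps corrected its electronic energies. The electronic energies hold no zero-point energy, while a hydrogen moves in this step. The zero is the starting minimum, in gas-phase electronic energy. The step demands a climb of 25.1 kcal/mol to the saddle point. A single arrangement and conformer of the partners was followed, and a lower one may exist. The second minimum sits 9.1 kcal/mol above the first, with 16.0 kcal/mol for the reverse step.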